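Student: When somebody quotes "the barrier" of this rearrangement, which number do they mean?

Tutor: Let us look at the molecule before any number. In `C/[CH:6]=[CH:2]\[CH2:7][O:4]/[CH:9]=[CH:5]/[N+](=O)[O-]` the oxygen O4 links an allyl part, C7, C2 and C6, to a vinyl part, C9 and C5. A methyl group sits on C6 and a nitro group sits on C5. These are the two carbons that become joined. In the step, C5-C6 forms and O4-C7 breaks. C9-O4 rises to a double bond and so does C7-C2, while C5-C9 drops to a single bond and C2-C6 does likewise. That gives `C[C@@H:6]([CH:2]=[CH2:7])[C@@H:5]([N+](=O)[O-])[CH:9]=[O:4]`, an aldehyde with a terminal alkene. At the transition state the reacting atoms form a ring of six atoms, in the boat shape.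

From the structures alone, a forecaster expected the nitro group on C5 to polarize the transition state and to bring the barrier down. It reasoned that the methyl group on C6 would help only slightly. The forecaster thought that the boat shape would cost something over a chair. For the reaction energy, the forecaster reasoned that the exchange of bonds should release energy, but that the reactant would give up the conjugation between the ether oxygen and the nitroalkene.

Now a convention is needed: barriers are counted from the reactant at its lowest located minimum; unless something else is named they are given in electronic energy, in the gas phase, at ωB97M-V/def2-TZVP//B3LYP-D3(BJ)/def2-SVP. Counted that way, the calculation gives a 36.1 kcal/mol barrier in electronic energy above the reactant at its lowest located minimum at ωB97M-V/def2-TZVP//B3LYP-D3(BJ)/def2-SVP in the gas phase. On the height of this climb, the blind forecast of 26.0 kcal/mol for the barrier in electronic energy above the reactant at its lowest located minimum at ωB97M-V/def2-TZVP//B3LYP-D3(BJ)/def2-SVP in the gas phase was 10.1 kcal/mol too low. The blind forecast of -16.0 kcal/mol for the reaction energy in electronic energy between the separate, relaxed molecules of the two sides at ωB97M-V/def2-TZVP//B3LYP-D3(BJ)/def2-SVP in the gas phase was 3.2 kcal/mol too low.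

That was the bare electronic energy, and other kinds can be quoted for the same saddle point. Zero-point energy is the vibrational energy that a molecule keeps even in its lowest vibrational state. With that term included, going from electronic energy to electronic energy with zero-point energy at B3LYP-D3(BJ)/def2-SVP in the gas phase lowers the barrier, counted from the reactant at its lowest located minimum, by 1.8 kcal/mol. For the next kind, going from electronic energy to enthalpy at B3LYP-D3(BJ)/def2-SVP in the gas phase lowers the barrier, counted from the reactant at its lowest located minimum, by 2.1 kcal/mol. In the harmonic treatment one finds a 35.2 kcal/mol barrier in free energy (harmonic, 1 atm) above the reactant at its lowest located minimum at ωB97M-V/def2-TZVP//B3LYP-D3(BJ)/def2-SVP in the gas phase. Changing both the treatment of the low modes and the standard state leaves a 34.8 kcal/mol barrier in free energy (low modes after Grimme, 1 M) above the reactant at its lowest located minimum at ωB97M-V/def2-TZVP//B3LYP-D3(BJ)/def2-SVP in the gas phase.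

The last question is where the count starts. Starting from the other minimum, the one that the path itself reaches, the saddle point stands at a 36.1 kcal/mol barrier in electronic energy above the minimum at the reactant end of the path at ωB97M-V/def2-TZVP//B3LYP-D3(BJ)/def2-SVP in the gas phase.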